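`C[c:6]1nc[cH:2][n:4][n:3]1.CC(=O)[C:9]#[CH:8]`

As drawn, a methyl group sits on C6 of the six-membered ring and an acetyl group on C9 of the alkyne, while C2 of the ring and C8 of the alkyne carry one hydrogen each: `C[c:6]1nc[cH:2][n:4][n:3]1.CC(=O)[C:9]#[CH:8]>>CC(=O)[c:9]1[cH:2]cn[c:6](C)[cH:8]1.[N:4]#[N:3]`. As drawn, from left to right, this step is a Diels-Alder reaction of a triazine or pyridazine with an alkyne in which dinitrogen leaves in the same kinetic step. From the saddle point the path followed at this level leads down to the aromatic ring and dinitrogen and passes the bicyclic adduct's geometry without stopping at a minimum. On the left stands `C[c:6]1nc[cH:2][n:4][n:3]1`, a triazine ring of three carbons and three nitrogens, in which C6 and C2 are three ring bonds apart and the neighbouring pair N3 and N4 lies between them on one side. Its partner `[CH:8]#[C:9]C(C)=O` is a small ketone whose triple bond is C8-C9. On the right stand `CC(=O)[c:9]1[cH:2]cn[c:6](C)[cH:8]1`, a pyridine with the methyl and acetyl groups on its ring, and `[N:4]#[N:3]`, dinitrogen. Two bonds form: C6-C8 joins the methyl-bearing ring carbon to the hydrogen-bearing end of the alkyne, and C2-C9 joins the other reacting ring carbon to the acetyl-bearing end. Two bonds break: C6-N3 and N4-C2 are lost, and N3 and N4 are cut out of the ring. Those two atoms make up the dinitrogen on the right, held to each other by a triple bond. In the pyridine, C9 stands where N4 stood and C8 where N3 stood, and C8-C9 is a ring bond. A single level serves throughout, B3LYP-D3(BJ)/def2-SVP in the gas phase, for geometries and harmonic frequencies too; both reaction energies are taken between the separate, relaxed molecules of the two sides, the reactant side's energy being taken off the product side's; the class is one in which two molecules become two others; each species counts as an ideal gas at 1 atm, 298.15 K. This step's reaction energy: -101.5 kcal/mol in electronic energy, -97.8 kcal/mol in free energy; the correction is +3.7 kcal/mol. Zero-point energy and thermal enthalpy give +1.5 kcal/mol of the correction, the entropy term +2.2 kcal/mol. For the 2,071 computed steps of whatever class in which two molecules become two others, the largest with 23 non-hydrogen atoms, +1.9 kcal/mol is the median correction, and from +0.1 kcal/mol to +3.7 kcal/mol lie four in five; so a step of no known class is estimated by its electronic reaction energy plus 1.9 kcal/mol, with 1.8 kcal/mol as the margin. A step run backwards has the opposite correction, though, so that estimate holds only for steps like those counted. In this one class 156 steps are counted: median correction +3.9 kcal/mol, four fifths of them between +2.1 kcal/mol and +4.9 kcal/mol; this step's own correction lies inside that range. To estimate the reaction energy in free energy of a further step of this class, add 3.9 kcal/mol to its electronic reaction energy and allow 1.8 kcal/mol (how far that range reaches from its median); it is the correction's spread that the margin measures: how accurate the reaction energy is at this level is another matter. On this step, by the count of molecules alone, -101.5 kcal/mol plus 1.9 kcal/mol gives -99.6 kcal/mol, 1.8 kcal/mol from the computed -97.8 kcal/mol: inside the count's margin of 1.8 kcal/mol. With the class known, -101.5 kcal/mol plus 3.9 kcal/mol comes to -97.6 kcal/mol, which leaves 0.2 kcal/mol to the computed -97.8 kcal/mol, inside the class's margin of 1.8 kcal/mol; here the class's rule comes nearer.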